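Which bonds have to be made and broken in `COC(OC)/[N:1]=[C:9](\C)[O:6][c:7]1ccccc1>>COC(OC)[N:1]([C:9](C)=[O:6])[c:7]1ccccc1`, and what sits at the atoms that carry them?

C7-N1 has to be made and C7-O6 has to be broken. As drawn, from left to right, this step is a Chapman rearrangement.

Start with the reactant, a phenyl imidate. C9 carries a methyl group, a double bond to N1 and a single bond to O6. O6 is bonded in turn to C7, a carbon of the phenyl ring that has two ring neighbours and holds no hydrogen. N1 has one further substituent, a dimethoxymethyl group, whose central carbon bears a hydrogen and two methoxy groups. Read along the chain of atoms C7, O6, C9 and N1: the carbon that needs a new partner stands at one end, and the nitrogen that receives it stands at the other.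

Now go along that chain as the drawing changes. C7 passes from O6 to N1, taking the phenyl ring with it. In the same step, O6-C9 rises to a double bond and C9-N1 drops to a single bond.

The product is an amide. O6 is now a carbonyl oxygen with C9 as its one neighbour, and N1 has three carbon neighbours: C9, C7 and the central carbon of the dimethoxymethyl group. Neither molecule, as drawn, bears a formal charge.

A barrier is counted from the reactant at its lowest located minimum; nothing was optimised in a solvent model: the gas-phase geometries are kept, and the energy in such a model is computed on them as they are; all barriers rest on electronic energies from B3LYP-D3(BJ)/def2-SVP. For this step a barrier of 40.9 kcal/mol in the gas phase stands beside one of 40.3 kcal/mol in a conductor-like polarizable continuum model of toluene: a change of -0.6 kcal/mol. With 151 steps of this class counted, this change of medium moves the barrier by -1.1 kcal/mol in the median; -1.9 kcal/mol to -0.6 kcal/mol covers eight of ten steps; this step, itself counted, lies at the upper edge of that span. With a further step of the class in view, its barrier in the gas phase less 1.1 kcal/mol stands for the one in the conductor-like model of toluene, the margin being 0.8 kcal/mol (so far does the span reach from its median); the margin is on the shift alone, not on how true the continuum model is; more than half of the median shift is margin here (0.8 kcal/mol of 1.1 kcal/mol): the direction carries to a further step, the size much less so. Worked through for this step, 40.9 kcal/mol less 1.1 kcal/mol equals 39.8 kcal/mol, beside 40.3 kcal/mol computed in the conductor-like model of toluene, so that 0.5 kcal/mol lies between the two, inside the margin; without the 1.1 kcal/mol of the rule the gap is 0.6 kcal/mol.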